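What happens along the path when these two molecules join?

A good place to begin is the reactant end, with both molecules exactly as drawn and every bond still as it stands on the left. The reaction reads `C=C[C:8]#[N+:6][O-:4].C1COC([C:7]#[N:1])O1>>C=C[c:8]1[n:6][o:4][c:7](C2OCCO2)[n:1]1`. The step drawn here, read from left to right, is a 1,3-dipolar cycloaddition of a nitrile oxide to a nitrile.

Take the left-hand molecule of the drawing. A vinyl group sits on C8, C8 is triply bonded to N6, and N6 carries O4. N6 has a formal positive charge and O4 a formal negative one. Now the right-hand molecule. C7 is triply bonded to N1, and this pair of atoms is a cyano group. C7 is attached to a carbon of a five-membered ring, and that carbon has an oxygen atom of the ring on each side. The ring appears unchanged on the right, still attached to C7.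

Now read the product side. C8, N6, O4, C7 and N1 stand in one new five-membered ring, with the vinyl group still on C8. To get there, two bonds form: C8-N1 and O4-C7. C8 has to meet N1, and O4 has to meet C7, which puts the outer atoms of the chain C8, N6, O4 onto the two atoms of the cyano group. On the right, C8-N6 and N1-C7 are no longer triple bonds, and both stand inside the ring, as does N6-O4.

Now we can walk the path, and two conventions come along with us. Barriers are counted from the complex of the two partners; unless something else is named they are given in electronic energy, in the gas phase, at B3LYP-D3(BJ)/def2-SVP. By bond order is meant the Wiberg bond order in the IAO basis.

Keep your eye on the atom pairs C8, N1 and O4, C7 as we go. Here is where they stand on the climb: 26% into the stretch of the path in which the bonds change, the electronic energy at B3LYP-D3(BJ)/def2-SVP in the gas phase stands at 16.1 kcal/mol above the complex of the two partners; C8-N1 is 2.15 Å long (bond order 0.22), O4-C7 is 2.23 Å long (0.18).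

Where does the transition state lie? The transition state lies at 32% of the stretch of the path in which the bonds change.

How high is it? The calculation gives a barrier in electronic energy above the complex of the two partners at B3LYP-D3(BJ)/def2-SVP in the gas phase that comes to 16.5 kcal/mol. Beside it stands a barrier in electronic energy above the complex of the two partners at ωB97M-V/def2-TZVP//B3LYP-D3(BJ)/def2-SVP in the gas phase that comes to 18.1 kcal/mol.

How far have the two forming bonds come at that saddle point? The two forming bonds have made 22% of their change in bond order at the transition state, on average: by that measure (under 40% early, over 60% late) it is early; where it lies on the way, in per cent of the stretch, is another measure. Along the path the bonds change in one stage.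

Follow the same two bonds, C8-N1 and O4-C7, onward along the path: 99% into the stretch of the path in which the bonds change, the electronic energy at B3LYP-D3(BJ)/def2-SVP in the gas phase stands at 40.0 kcal/mol below the complex of the two partners; C8-N1 is 1.41 Å long (bond order 1.17), O4-C7 is 1.43 Å long (1.07). At 99% of that stretch the path is not yet at its end: the energy there lies 9.4 kcal/mol above the minimum at the product end of the path. The step has a reaction energy in electronic energy between the minima at the two ends of the path at B3LYP-D3(BJ)/def2-SVP in the gas phase that comes to -49.4 kcal/mol.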